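`COC(=O)[C@@:8]12C=[C:7](C(=O)N(C)C)[C@@H:9]([N:5]=[N:4]1)[N:2]=[N:3]2`

Start with the two bridgehead carbons, C8 and C9. C8 carries the methyl ester group and C9 carries a hydrogen. Three bridges join them: N4 and N5 form one, N3 and N2 a second, and C7 with one further carbon the third. C7 is bonded to C9 and carries the dimethylamide group. You have the whole step here: `COC(=O)[C@@:8]12C=[C:7](C(=O)N(C)C)[C@@H:9]([N:5]=[N:4]1)[N:2]=[N:3]2>>COC(=O)[c:8]1c[c:7](C(=O)N(C)C)[cH:9][n:5][n:4]1.[N:2]#[N:3]`. As drawn, from left to right, this step is a retro-Diels-Alder loss of dinitrogen from the bicyclic adduct of an azine and an alkyne.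

What must change? C8-N3 and N2-C9 break, N2 and N3 leave as dinitrogen, and C8, C7, C9, N5, N4 and that further carbon remain in a six-membered ring. How high is the barrier to this step? What is the reaction energy? And how far do these numbers differ from one level to the next?

You need a level of theory for that. The saddle point and the minima on both sides were optimised at B3LYP-D3(BJ)/def2-SVP, and each other level you meet today is a single point on those geometries. Barriers are counted from the reactant at its lowest located minimum; unless something else is named they are given in electronic energy, in the gas phase, at B3LYP-D3(BJ)/def2-SVP. The calculation gives a barrier of 1.1 kcal/mol in electronic energy above the reactant at its lowest located minimum at B3LYP-D3(BJ)/def2-SVP in the gas phase. For the two sides of the reaction, you have a -59.8 kcal/mol reaction energy in electronic energy between the separate, relaxed molecules of the two sides at B3LYP-D3(BJ)/def2-SVP in the gas phase.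

Now a second basis set. What does B3LYP-D3(BJ)/6-31G(d) give you? You get a barrier of 1.0 kcal/mol in electronic energy above the reactant at its lowest located minimum at B3LYP-D3(BJ)/6-31G(d)//B3LYP-D3(BJ)/def2-SVP in the gas phase. The two sides come with a -57.9 kcal/mol reaction energy in electronic energy between the separate, relaxed molecules of the two sides at B3LYP-D3(BJ)/6-31G(d)//B3LYP-D3(BJ)/def2-SVP in the gas phase. In electronic energy in the gas phase, the change from B3LYP-D3(BJ)/def2-SVP to B3LYP-D3(BJ)/6-31G(d)//B3LYP-D3(BJ)/def2-SVP moves the barrier, counted from the reactant at its lowest located minimum, by 0.1 kcal/mol, which counts as about the same.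

Next, another functional with two basis sets. What is the barrier at M06-2X/6-31G(d)? Here you read a barrier of 1.8 kcal/mol in electronic energy above the reactant at its lowest located minimum at M06-2X/6-31G(d)//B3LYP-D3(BJ)/def2-SVP in the gas phase. The reaction comes with a -59.6 kcal/mol reaction energy in electronic energy between the separate, relaxed molecules of the two sides at M06-2X/6-31G(d)//B3LYP-D3(BJ)/def2-SVP in the gas phase. In electronic energy in the gas phase, the change from B3LYP-D3(BJ)/def2-SVP to M06-2X/6-31G(d)//B3LYP-D3(BJ)/def2-SVP moves the barrier, counted from the reactant at its lowest located minimum, by 0.7 kcal/mol, which counts as about the same.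

Then turn to M06-2X/6-311+G(d,p). Its numbers for this saddle point are a barrier of 1.6 kcal/mol in electronic energy above the reactant at its lowest located minimum at M06-2X/6-311+G(d,p)//B3LYP-D3(BJ)/def2-SVP in the gas phase and a -62.6 kcal/mol reaction energy in electronic energy between the separate, relaxed molecules of the two sides at M06-2X/6-311+G(d,p)//B3LYP-D3(BJ)/def2-SVP in the gas phase. In electronic energy in the gas phase, the change from B3LYP-D3(BJ)/def2-SVP to M06-2X/6-311+G(d,p)//B3LYP-D3(BJ)/def2-SVP moves the barrier, counted from the reactant at its lowest located minimum, by 0.5 kcal/mol, which counts as about the same.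

Two levels remain. What about PBE0-D3(BJ)/def2-SVP? The step has a barrier of 2.2 kcal/mol in electronic energy above the reactant at its lowest located minimum at PBE0-D3(BJ)/def2-SVP//B3LYP-D3(BJ)/def2-SVP in the gas phase. For the two sides, you find a -52.4 kcal/mol reaction energy in electronic energy between the separate, relaxed molecules of the two sides at PBE0-D3(BJ)/def2-SVP//B3LYP-D3(BJ)/def2-SVP in the gas phase. In electronic energy in the gas phase, the change from B3LYP-D3(BJ)/def2-SVP to PBE0-D3(BJ)/def2-SVP//B3LYP-D3(BJ)/def2-SVP raises the barrier, counted from the reactant at its lowest located minimum, by 1.1 kcal/mol.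

And ωB97X-D/def2-TZVP, the last one on your list? Here the step has a barrier of 2.1 kcal/mol in electronic energy above the reactant at its lowest located minimum at ωB97X-D/def2-TZVP//B3LYP-D3(BJ)/def2-SVP in the gas phase. Its two sides come with a -64.0 kcal/mol reaction energy in electronic energy between the separate, relaxed molecules of the two sides at ωB97X-D/def2-TZVP//B3LYP-D3(BJ)/def2-SVP in the gas phase. In electronic energy in the gas phase, the change from B3LYP-D3(BJ)/def2-SVP to ωB97X-D/def2-TZVP//B3LYP-D3(BJ)/def2-SVP moves the barrier, counted from the reactant at its lowest located minimum, by 1.0 kcal/mol, which counts as about the same.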